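In `CC/[N:2]=[CH:5]/[CH:1]=[C:4](/C)[O:8][SiH:3](C)C>>CC[N:2](/[CH:5]=[CH:1]\[C:4](C)=[O:8])[SiH:3](C)C`, an ethyl group sits on N2 and a methyl group sits on C4. Si3 carries one hydrogen and two methyl groups, and C5 and C1 each carry one hydrogen. Neither side bears a formal charge.

How are the reacting atoms linked in the reactant? They form a chain of five atoms, N2, C5, C1, C4 and O8, with Si3 bound to O8 at its end. Along the chain, N2-C5 and C1-C4 are drawn as double bonds, and C5-C1 and C4-O8 as single bonds. The oxygen end is a silyl enol ether and the nitrogen end an imine.

What stays in place on the way to the product? The chain keeps all its atoms in the same sequence, the ethyl group stays on N2, and the methyl group stays on C4. Si3 keeps its hydrogen and both of its methyl groups. Every hydrogen stays on the atom that carries it as drawn.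

Where does the product differ? Si3 stands on N2, which now carries three groups: the ethyl group, Si3 and C5. O8 has C4 as its one neighbour. The double bonds of the product lie at C5-C1 and C4-O8, so C4 carries a ketone oxygen, and N2-C5 and C1-C4 are single bonds.

How many bonds to Si3 are involved? Two: N2-Si3 forms and O8-Si3 breaks, in the same step, and all four links of the chain change their order. Si3 thus passes from one end of the chain to the other.

What does this passage of Si3 cost? Energies are electronic, at B3LYP-D3(BJ)/def2-SVP; the barrier is counted from the minimum at the reactant end of the path; each number in a solvent rests on single points at the gas-phase geometries and is set against the gas phase; 0.5 kcal/mol or less counts as about the same. The calculation gives this step a barrier of 2.4 kcal/mol in the gas phase.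

With the conductor-like model, acetonitrile lowers the barrier by 1.5 kcal/mol; toluene lowers it by 0.8 kcal/mol. With SMD, acetonitrile lowers the barrier by 1.5 kcal/mol; toluene lowers it by 0.7 kcal/mol. The conductor-like model and SMD lie within 0.5 kcal/mol of each other in the barrier, for each solvent.

Charges are IAO charges. The labelled atoms are, as drawn, the nitrogen N2, the carbons C5, C1 and C4, the oxygen O8 and the silicon Si3: at them N2-Si3 forms, O8-Si3 breaks, C5-C1 and C4-O8 each rise to a double bond, and N2-C5 and C1-C4 each drop to a single bond. The labelled atoms bear about as much charge, whatever its sign, at the transition state as at the reactant end of the path. Take 100 steps computed alike whose labelled atoms bear about as much charge, signs aside, at the transition state: acetonitrile in the conductor-like model lowers the barrier in 51 of them, leaves it about the same in 33 and raises it in 16; this step is among the 51 with the lower barrier; in SMD acetonitrile lowers this step's barrier.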